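The substrate is a four-membered ring, `C[C@H:8]1[CH2:6][C:7](C2CCC2)=[N:3]1`, with one carbon-nitrogen double bond. Its nitrogen, N3, carries no substituent. C7, the other end of that double bond, carries a cyclobutyl group. C8, bonded to N3 on the other side, is a stereocentre with a methyl group, and C6 is a methylene carbon that links C7 and C8. The step as drawn is `C[C@H:8]1[CH2:6][C:7](C2CCC2)=[N:3]1>>C/[CH:8]=[N:3]\[C:7](C1CCC1)=[CH2:6]`. As drawn, from left to right, this step is a four-electron ring opening of a 1-azetine. Read from the two structures, C6-C8 breaks, C6-C7 rises to a double bond, N3-C8 rises to a double bond, and C7-N3 drops to a single bond. The methyl group stays on C8 and the cyclobutyl group on C7, and the ring has become an open chain.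

Drawing these changes says nothing about their cost. What, then, is the barrier of this step? Is it one number, or several, once the kind of energy, the level and the medium are varied, all for the same saddle point?

Barriers are counted from the reactant at its lowest located minimum; unless something else is named they are given in electronic energy, in the gas phase, at ωB97M-V/def2-TZVP//B3LYP-D3(BJ)/def2-SVP. On this convention the calculation finds a barrier in electronic energy above the reactant at its lowest located minimum at ωB97M-V/def2-TZVP//B3LYP-D3(BJ)/def2-SVP in the gas phase that comes to 42.0 kcal/mol. That number is the bare electronic energy, and the other kinds of energy start from it. The zero-point correction gives a barrier in electronic energy with zero-point energy above the reactant at its lowest located minimum at ωB97M-V/def2-TZVP//B3LYP-D3(BJ)/def2-SVP in the gas phase that comes to 40.2 kcal/mol. Next in the sequence stands a barrier in enthalpy above the reactant at its lowest located minimum at ωB97M-V/def2-TZVP//B3LYP-D3(BJ)/def2-SVP in the gas phase that comes to 40.2 kcal/mol. The free energy enters as a barrier in free energy (harmonic, 1 atm) above the reactant at its lowest located minimum at ωB97M-V/def2-TZVP//B3LYP-D3(BJ)/def2-SVP in the gas phase that comes to 40.0 kcal/mol. The same passage can be followed at the level of the geometries. Going from electronic energy to free energy (harmonic, 1 atm) at B3LYP-D3(BJ)/def2-SVP in the gas phase lowers the barrier, counted from the reactant at its lowest located minimum, by 2.0 kcal/mol. Once the low modes are treated differently, the calculation arrives at a barrier in free energy (low modes after Grimme, 1 atm) above the reactant at its lowest located minimum at ωB97M-V/def2-TZVP//B3LYP-D3(BJ)/def2-SVP in the gas phase that comes to 40.2 kcal/mol. The standard state of a free energy for a dissolved species is the fixed reference concentration at which that species is taken to be present. Changing to that basis, the harmonic treatment yields a barrier in free energy (harmonic, 1 M) above the reactant at its lowest located minimum at ωB97M-V/def2-TZVP//B3LYP-D3(BJ)/def2-SVP in the gas phase that comes to 40.0 kcal/mol. With the low modes handled as before, the corresponding figure is a barrier in free energy (low modes after Grimme, 1 M) above the reactant at its lowest located minimum at ωB97M-V/def2-TZVP//B3LYP-D3(BJ)/def2-SVP in the gas phase that comes to 40.2 kcal/mol.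

The saddle point and the minima can also be kept fixed while the method for the energy is exchanged. How far apart do the levels lie? On the geometries optimised at B3LYP-D3(BJ)/def2-SVP, the saddle point's and those of the minima on both sides, the barrier in electronic energy above the reactant at its lowest located minimum in the gas phase comes to 38.4 kcal/mol at B3LYP-D3(BJ)/def2-SVP, 41.8 kcal/mol at M06-2X/def2-TZVP, 43.2 kcal/mol at ωB97X-D/def2-TZVP and 42.0 kcal/mol at ωB97M-V/def2-TZVP. The geometry's own level serves as the reference for two further comparisons. Set against B3LYP-D3(BJ)/def2-SVP, M06-2X/def2-TZVP//B3LYP-D3(BJ)/def2-SVP raises the barrier, counted from the reactant at its lowest located minimum, by 3.3 kcal/mol, both in electronic energy in the gas phase. In the same comparison, set against B3LYP-D3(BJ)/def2-SVP, ωB97X-D/def2-TZVP//B3LYP-D3(BJ)/def2-SVP raises the barrier, counted from the reactant at its lowest located minimum, by 4.8 kcal/mol, both in electronic energy in the gas phase.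

One further comparison remains. Going from the gas phase to a conductor-like polarizable continuum model of acetonitrile at B3LYP-D3(BJ)/def2-SVP, in electronic energy, moves the barrier, counted from the reactant at its lowest located minimum, by 0.7 kcal/mol, which counts as about the same. With the second model of that solvent, going from the gas phase to the SMD (solvation model based on density) continuum model of acetonitrile at B3LYP-D3(BJ)/def2-SVP, in electronic energy, raises the barrier, counted from the reactant at its lowest located minimum, by 1.5 kcal/mol. For the other solvent, going from the gas phase to a conductor-like polarizable continuum model of toluene at B3LYP-D3(BJ)/def2-SVP, in electronic energy, moves the barrier, counted from the reactant at its lowest located minimum, by 0.3 kcal/mol, which counts as about the same.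

What remains is the other end of the path, the open chain `C=C(/N=C\C)C1CCC1`. The step has a reaction energy of -4.5 kcal/mol in electronic energy between the minima at the two ends of the path at B3LYP-D3(BJ)/def2-SVP in the gas phase. It also has a reaction energy of -0.2 kcal/mol in electronic energy between the minima at the two ends of the path at ωB97M-V/def2-TZVP//B3LYP-D3(BJ)/def2-SVP in the gas phase.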